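The bonds to be made and broken are named by the atom labels of the reaction as drawn, `CC(=O)[N-:9]/[N+:1](C)=[N:4]/C.C1CC1[CH:3]=[CH2:2]>>CC(=O)[N:9]1[N:1](C)[N:4](C)[C@@H:3](C2CC2)[CH2:2]1`. The step drawn here, read from left to right, is a 1,3-dipolar cycloaddition of an azimine to an alkene. The azimine `C/[N:4]=[N+:1](\C)[N-:9]C(C)=O` is an open chain of three nitrogen atoms, N9, N1 and N4. N9 carries an acetyl group and the formal negative charge. N1, the central atom, carries a methyl group and the formal positive charge. N4 carries a methyl group and is joined to N1 by the double bond N4-N1. The N1-N9 link is drawn as a single bond on both sides of the arrow. The alkene `[CH2:2]=[CH:3]C1CC1` is vinylcyclopropane. C3 is the alkene carbon that bears the cyclopropyl group, and C2 is the unsubstituted methylene end. The cyclopropyl group is a three-membered carbon ring, and it appears unchanged in the product as drawn. Two bonds form: N4-C3 joins the nitrogen end bearing the methyl group to the substituted alkene carbon, and N9-C2 joins the nitrogen end bearing the acetyl group to the methylene end. N4-N1 drops to a single bond, and C3-C2 drops to a single bond. At the saddle point the reacting atoms N9, N1, N4, C3 and C2 form a ring of five atoms, and the transition state has the exo shape. The product `CC(=O)[N:9]1[CH2:2][C@H:3](C2CC2)[N:4](C)[N:1]1C` has a new saturated ring of three nitrogen atoms and two carbon atoms, with no formal charges, and C3 is now a stereocentre bearing hydrogen and the cyclopropyl group. Gas phase, electronic energies, barriers from the separated molecules; the geometries come from B3LYP-D3(BJ)/def2-SVP. 13.0 kcal/mol at B3LYP/def2-SVP, 2.1 kcal/mol at B3LYP-D3(BJ)/def2-SVP: this step's barrier moves by -10.9 kcal/mol between the two. For that change the class's median is -10.3 kcal/mol over 162 steps computed alike; eight of ten lie between -11.6 kcal/mol and -8.5 kcal/mol; this step lies inside that span. For a next step of this class computed alike: add the class's median to the barrier at B3LYP/def2-SVP and allow for 1.8 kcal/mol: in eight of ten or more of these steps the sum lay that near the barrier at B3LYP-D3(BJ)/def2-SVP. For this step too the sum came within the allowance: 2.7 kcal/mol, 0.6 kcal/mol from its barrier at B3LYP-D3(BJ)/def2-SVP; without the median added the miss is 10.9 kcal/mol; this step is one of the 162 steps counted. With the geometries unchanged, a better level, ωB97M-V/def2-TZVP, gives this step a barrier of 9.1 kcal/mol.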